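Student: When this nitrone meets this alkene, what happens to the bonds, and in what sequence?

Tutor: Let us begin with the groups around the atoms that react. In the nitrone `CC[N+:4](=[CH2:5])[O-:1]`, N4 carries an ethyl group, a double bond to the methylene carbon C5 and a single bond to O1. The formal positive charge stands on N4 and the formal negative charge on O1. In the alkene `CO/[CH:7]=[CH:6]/C#N`, the double bond joins C7 and C6. C7 carries a methoxy group and one hydrogen, and C6 carries a cyano group and one hydrogen. The step as drawn is `CC[N+:4](=[CH2:5])[O-:1].CO/[CH:7]=[CH:6]/C#N>>CC[N:4]1[CH2:5][C@H:7](OC)[C@@H:6](C#N)[O:1]1`.

The step drawn here, read from left to right, is a 1,3-dipolar cycloaddition of a nitrone to an alkene.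

Now read the drawing from left to right. The methylene carbon C5 becomes bonded to C7, the carbon with the methoxy group. O1 becomes bonded to C6, the carbon with the cyano group. Two bonds form, then: C5-C7 and O1-C6. C5-N4 drops to a single bond, C7-C6 drops to a single bond, and the formal charges on N4 and O1 are gone from the drawing. The product `CC[N:4]1[CH2:5][C@H:7](OC)[C@@H:6](C#N)[O:1]1` holds a ring of five atoms, running N4, C5, C7, C6, O1 and back to N4. The ethyl group stays on N4, the methoxy group on C7 and the cyano group on C6.

To follow the path, we need two conventions. Here the level is B3LYP-D3(BJ)/def2-SVP in the gas phase, energies are told in electronic energy and a barrier is measured from the complex of the two partners, save where something else is named. By bond order is meant the Wiberg bond order in the IAO basis, by charge the IAO charge.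

Where does the transition state lie? The transition state lies at 44% of the stretch of the path in which the bonds change. Look there at C5-C7 and O1-C6. 44% of the way along the stretch of the path in which the bonds change, the electronic energy at B3LYP-D3(BJ)/def2-SVP in the gas phase lies 17.5 kcal/mol above the complex of the two partners; C5-C7 measures 2.00 Å (bond order 0.47), O1-C6 measures 2.32 Å (0.26). This saddle point carries a barrier that comes to 17.5 kcal/mol above the complex of the two partners, in electronic energy at B3LYP-D3(BJ)/def2-SVP in the gas phase. Beside it stands a barrier that comes to 20.7 kcal/mol above the complex of the two partners, in electronic energy at ωB97M-V/def2-TZVP//B3LYP-D3(BJ)/def2-SVP in the gas phase. At the transition state the two forming bonds stand, on average, at 38% of their change in bond order; under 40% counts as early and over 60% as late, so it is early; the per cent of the stretch measures something else, the place on the way.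

And the two new bonds, do they change together or one after the other? Along the path O1-C6 lags behind C5-C7. C5-C7 is half changed at 44% of the stretch of the path in which the bonds change, and O1-C6 is half changed at 66% of that stretch. The path runs in one stage.

Go on along the path and look again at C5-C7 and O1-C6. 74% of the way along the stretch of the path in which the bonds change, the electronic energy at B3LYP-D3(BJ)/def2-SVP in the gas phase lies 7.3 kcal/mol above the complex of the two partners; C5-C7 measures 1.60 Å (bond order 0.88), O1-C6 measures 2.00 Å (0.57).

From the point at 74% of that stretch the energy has 20.3 kcal/mol yet to fall to the minimum at the product end of the path. The calculation gives the step a -13.0 kcal/mol reaction energy between the minima at the two ends of the path, in electronic energy at B3LYP-D3(BJ)/def2-SVP in the gas phase.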